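A dimethylamide group and a nitrogen bearing two methyl groups and an oxygen stand at the two ends of a two-carbon chain in `CN(C)C(=O)[CH2:3][CH2:2][N+:5](C)(C)[O-:9]>>CN(C)C(=O)[CH:3]=[CH2:2].C[N:5](C)[OH:9]`.

The step drawn here, read from left to right, is a Cope elimination.

What exactly sits at each reacting atom? C3 is a methylene carbon bonded to the carbonyl carbon of the dimethylamide group, and one of its two hydrogens is called H3 here. C2 is the neighbouring methylene carbon, bonded to C3 and to N5. N5 has four bonds: two to methyl groups, one to C2 and one to O9. It carries a formal positive charge. O9 is bonded to N5 alone and carries a formal negative charge, and the reactant as a whole is neutral.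

Where does the hydrogen go? The path of bonds from H3 to O9 runs through C3, C2 and N5, and these two atoms stand at its ends. H3-O9 forms as a new bond, and H3-C3 breaks.

What happens to the chain? C2-N5 breaks, so the one molecule comes apart into two. C3-C2 rises to a double bond.

What are the two molecules that result? `[CH2:2]=[CH:3]C(=O)N(C)C` carries the dimethylamide group on a carbon-carbon double bond with a methylene end. `C[N:5](C)[OH:9]` has two methyl groups on N5 and a hydroxyl group in which O9 now bears the former H3, and neither N5 nor O9 has a formal charge any more.

Counted from the reactant at its lowest located minimum: electronic energies, gas phase, geometries from B3LYP-D3(BJ)/def2-SVP throughout.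

At B3LYP-D3(BJ)/def2-SVP this step's barrier is 11.7 kcal/mol, at B3LYP-D3(BJ)/def2-TZVP 15.3 kcal/mol: a move by +3.6 kcal/mol.

Of its class 58 steps are computed alike: for them that move has a median of +2.9 kcal/mol, and eight of ten lie between +1.7 kcal/mol and +3.7 kcal/mol: this step lies inside that span.

Add the class's median to a barrier at B3LYP-D3(BJ)/def2-SVP: in eight of ten or more of these steps the sum lay within 1.2 kcal/mol of the barrier at B3LYP-D3(BJ)/def2-TZVP; on a next step of the class allow for as much.

On this step itself 11.7 kcal/mol with the median added gives 14.6 kcal/mol, 0.7 kcal/mol from the 15.3 kcal/mol at B3LYP-D3(BJ)/def2-TZVP: within that allowance.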